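A four-centre swap is what the forecaster pictured on seeing `[H]/N=C/OC` and `C=C=O` side by side. The drawn structures set the frame. In the reactant `[H]/N=[CH:5]/[O:7]C`, C5 carries the imine nitrogen and the methoxy oxygen O7. In the ketene `C=[C:9]=[O:2]`, C9 is the middle carbon and O2 is its oxygen. In the product `[H]/N=[CH:5]/[O:2][C:9](=C)[O:7]C`, the methoxy oxygen sits on C9, and O2 bridges C9 and C5. The bond C9-O7 forms, C5-O2 forms and C5-O7 breaks, and the four reacting atoms make a ring of four at the saddle point.

The forecaster reasoned that the ketene carbon would welcome an oxygen nucleophile. It reasoned that the ketene oxygen would turn enolate-like and nucleophilic once that attack had begun. From this the forecaster expected the methoxy oxygen's new bond to be the more developed of the two forming bonds at the saddle point, and the new bond to the imidate carbon was expected to be the longer one. The forecaster thought that the nitrogen lone pair would steady positive charge building on the imidate carbon. For the height of the barrier the forecaster argued that separated charge should be poorly screened with no medium around it, and that a small ring of two carbons and two oxygens should cost energy. The forecaster held that the reactivity of the ketene and the donation from nitrogen should keep the barrier below that of an exchange between unactivated partners. With new bonds and old bond each pictured as partly changed, the forecaster judged that the transition state would be neither reactant-like nor product-like.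

Now the geometry of the four-membered ring. The calculation gives lengths of 1.49 Å for C9-O7 and 1.88 Å for C5-O2 and 1.71 Å for C5-O7 at the transition state. Comparing the two new bonds, C5-O2 at the transition state, 1.88 Å, is longer than C9-O7, 1.49 Å. To put the lengths into bonding terms a convention is needed: charges are IAO charges and bond orders are Wiberg bond orders in the IAO basis, at B3LYP-D3(BJ)/def2-SVP on the data set's geometries. The calculation gives a C9-O7 bond order of 0.79 at the transition state, a C5-O2 bond order of 0.38 and a C5-O7 bond order of 0.53. The ketene's own carbon-oxygen bond comes out with a C9-O2 bond order of 1.31. On how far each new bond has come: C9-O7 has made 74% of its change in bond order, and C5-O2 has made 36% of its change in bond order. For the old bond, C5-O7 has made 52% of its change in bond order. Over the set, the three forming and breaking bonds have made 54% of their change in bond order on average, and the calculation gives a synchronicity of 0.81 at the transition state. The charge picture has C9 with a charge of 0.40 e at the transition state and O2 with a charge of -0.47 e. On the imidate side it has C5 with a charge of 0.26 e and O7 with a charge of -0.24 e.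

With the ring described, the energies come next. For the energies, the level is B3LYP-D3/TZVP in the gas phase and the energies are given in electronic energy, unless something else is named; a barrier is counted from the separate reactants, each as the data set optimised it on its own. The energies are the RGD1 data set's own, at B3LYP-D3/TZVP; the set assigned the saddle point to this reaction with a trained classifier and reports no path followed from it at a DFT level; bond orders and charges are ours, at B3LYP-D3(BJ)/def2-SVP on the data set's geometries. The calculation gives a barrier of 47.0 kcal/mol in electronic energy at B3LYP-D3/TZVP in the gas phase (above the separate reactants, each as the data set optimised it on its own). For the balance of the two sides it gives a reaction energy of -4.4 kcal/mol in electronic energy at B3LYP-D3/TZVP in the gas phase (between the molecules of the two sides, each as the data set optimised it on its own). For the way back it gives a 51.5 kcal/mol reverse barrier in electronic energy at B3LYP-D3/TZVP in the gas phase (above the product as the data set optimised it on its own).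

That leaves the verdicts, item by item. On the methoxy oxygen's new bond: the blind forecast of 1.80 Å for C9-O7 at the transition state came out 0.31 Å too long. On the bond from the ketene oxygen to the imidate carbon: the forecast of 2.05 Å for C5-O2 came out 0.17 Å too long. On where the saddle point sits: the blind forecast that the transition state would be central holds: the transition state is central. On the height: the blind forecast of 29.0 kcal/mol for the barrier in electronic energy at B3LYP-D3/TZVP in the gas phase (above the separate reactants, each as the data set optimised it on its own) came out 18.0 kcal/mol too low.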